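`C[c:2]1[cH:6][cH:3]c(=O)o[cH:8]1.Br[C:1]#[CH:4]`

C3-C4 and C8-C1 are the two bonds I have to make, and this drawing carries them: `C[c:2]1[cH:6][cH:3]c(=O)o[cH:8]1.Br[C:1]#[CH:4]>>C[C:2]1=[CH:6][C@H:3]2C(=O)O[C@@H:8]1[C:1](Br)=[CH:4]2`. As drawn, from left to right, this step is a Diels-Alder reaction of a 2-pyrone with an alkyne. The left side holds two molecules: the pyrone `C[c:2]1[cH:6][cH:3]c(=O)o[cH:8]1`, a six-membered ring with one ring oxygen, a carbonyl group and a methyl group, and bromoacetylene `[CH:4]#[C:1]Br`. The right side holds one molecule, the bicyclic lactone `C[C:2]1=[CH:6][C@@H:3]2[CH:4]=[C:1](Br)[C@H:8]1OC2=O`. C3-C4 forms between the ring carbon next to the carbonyl group and the end of the alkyne that carries hydrogen. C8-C1 forms between the ring carbon bonded to the ring oxygen and the end of the alkyne that carries bromine. No pair of atoms is parted in this drawing; the other changes are changes of bond order. Writing the pyrone with alternating single and double bonds, C3-C6 drops to a single bond and C2-C8 drops to a single bond, while C6-C2 rises to a double bond. The C4-C1 triple bond drops to a double bond. The methyl group sits on C2, at one end of the new ring double bond, and the bromine sits on C1, at one end of the other. The product holds a six-membered all-carbon ring, bridged by the lactone group. C3 and C8 end as the bridgeheads, each a stereocentre with the configuration drawn. In this class two molecules become one; geometries, harmonic frequencies and energies are all computed at B3LYP-D3(BJ)/def2-SVP in the gas phase; the two reaction energies told here are taken between the separate, relaxed molecules of the two sides, as the product side's energy less the reactant side's. This step has an electronic reaction energy of -44.6 kcal/mol; with zero-point energy it stands at -40.5 kcal/mol: a correction of +4.1 kcal/mol. Every vibration keeps some energy even at absolute zero, its zero-point energy; two molecules end as one, so free motion has turned into further vibrations, and the product side holds more zero-point energy. Across all classes, over 22,029 computed steps in which two molecules become one (none larger than 28 non-hydrogen atoms), the median of the corrections is +4.5 kcal/mol and four in five fall between +3.4 kcal/mol and +5.6 kcal/mol; for a step whose class is not counted, that gives: electronic reaction energy plus 4.5 kcal/mol, margin 1.1 kcal/mol. That margin comes from the classes counted, most of them cycloadditions, and holds less often outside them. The 389 steps counted for this class have their median correction at +4.1 kcal/mol, and four in five of the corrections lie between +3.7 kcal/mol and +4.6 kcal/mol; this step lies inside that range. The class's rule gives a further step's reaction energy with zero-point energy as its electronic reaction energy plus 4.1 kcal/mol, give or take 0.5 kcal/mol, that range's farthest reach from its median; it is the correction's spread that the margin measures: how accurate the reaction energy is at this level is another matter. On this step the coarser rule gives -40.1 kcal/mol against -40.5 kcal/mol computed: 0.4 kcal/mol apart, inside the coarser rule's margin of 1.1 kcal/mol. The class's rule on this step: -44.6 kcal/mol plus 4.1 kcal/mol gives -40.5 kcal/mol, which is the computed value to the tenth; on this step the class's rule is the closer of the two.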